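Seeing the two structures, the forecaster thought of an exchange of partners. The reaction as drawn is `C=[C:9](C)[C:2](C)=O.N[CH:5]=O>>C[C:2](=O)[C:5](N)=O.C=[CH:9]C`. Partner A is `N[CH:5]=O`, which bears H5 and C5, and partner B is `C=[C:9](C)[C:2](C)=O`, which bears C2 and C9. C5 carries the amino group, an oxygen and H5. C2 carries a methyl group and an oxygen and is joined to C9. C9 carries a methyl group and a double bond to a methylene end. Two bonds break, C5-H5 and C2-C9, and two bonds form, C2-C5 and C9-H5. The reacting atoms form a ring of four atoms at the transition state.

What could someone with only these drawings say about the cost? The forecaster judged an exchange across four centres between carbon atoms to be orbitally unfavourable. It reasoned that no pi system would widen the ring. It argued that neither the carbonyl groups nor the amino group would offer real relief. The forecaster thought that this unrelieved exchange would set the barrier. And what of the geometry at the top of the climb? The forecaster pictured H5 close to midway between C5 and C9. It expected the new C2-C5 bond to be long and only partly formed. The forecaster reasoned that the bonds traded should balance in energy, and it assumed near-synchronous motion. The forecaster concluded that the position would be central.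

Each of these claims needs its own test, and the cost comes up for testing before the others. How high is the climb? A height means little until its terms are fixed: what follows is electronic energy at ωB97M-V/def2-TZVP on geometries from B3LYP-D3(BJ)/def2-SVP in the gas phase wherever nothing else is named, with each barrier counted from the separated molecules. The calculation arrives at a barrier of 76.9 kcal/mol in electronic energy above the separated molecules at ωB97M-V/def2-TZVP//B3LYP-D3(BJ)/def2-SVP in the gas phase. The blind forecast of 68.0 kcal/mol for the barrier in electronic energy above the separated molecules at ωB97M-V/def2-TZVP//B3LYP-D3(BJ)/def2-SVP in the gas phase lies 8.9 kcal/mol under the calculated value. What is the step worth from one side of the equation to the other? Across the whole exchange stands a reaction energy of -0.7 kcal/mol in electronic energy between the separate, relaxed molecules of the two sides at ωB97M-V/def2-TZVP//B3LYP-D3(BJ)/def2-SVP in the gas phase.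

A barrier alone leaves the motion unseen, so the sceptic asks what actually crosses the top. The calculation finds a single imaginary frequency of 1330i cm-1. Which bonds carry that motion? Of the stretching of the four forming and breaking bonds in the imaginary mode, C5-H5 makes up 49%, and of the stretching of the four forming and breaking bonds in the imaginary mode, C9-H5 makes up 47%. The carbon framework has its share as well: of the stretching of the four forming and breaking bonds in the imaginary mode, C2-C5 makes up 2%, and of the stretching of the four forming and breaking bonds in the imaginary mode, C2-C9 makes up 2%.

Now the distances. How close has H5 come to C9? The optimised structure has C9-H5 at 1.39 Å at the transition state, against C9-H5 at 1.10 Å at the product end of the path. The blind forecast of 1.40 Å for C9-H5 at the transition state is 0.01 Å longer than the calculated value and counts as a hit. How far apart do C2 and C5 stand? Their separation is C2-C5 at 1.97 Å, against C2-C5 at 1.55 Å at the product end of the path. The blind forecast of 2.10 Å for C2-C5 at the transition state is 0.13 Å longer than the calculated value and counts as a hit. The two bonds that break still need their numbers. The hydrogen's old bond has C5-H5 at 1.12 Å at the reactant end of the path, beside C5-H5 at 1.54 Å at the transition state. The old carbon link has C2-C9 at 1.51 Å at the reactant end of the path, beside C2-C9 at 1.86 Å at the transition state.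

Distances say where atoms are, and the next question concerns electrons. Before any charge or bond order can be read, its definition has to be known: charges are IAO charges and bond orders are Wiberg bond orders in the IAO basis, at B3LYP-D3(BJ)/def2-SVP. Which way could charge run between the molecules? The frontier orbitals give the gap from the HOMO of partner B to the LUMO of partner A at B3LYP-D3(BJ)/def2-SVP, 7.5 eV, is larger than the gap from the HOMO of partner A to the LUMO of partner B at B3LYP-D3(BJ)/def2-SVP, 5.5 eV. The charge count gives the direction: partner A has given up 0.22 e of charge at the transition state, and partner B has taken up 0.22 e of charge at the transition state. Where does it show up atom by atom? H5 goes from 0.08 e on H5 at the reactant end of the path to 0.25 e on H5 at the transition state. C2 goes from 0.40 e on C2 at the reactant end of the path to 0.28 e on C2 at the transition state.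

That leaves the last test: how far has each bond come? Among the new bonds, the bond order of C2-C5 at the transition state, 0.39, is larger than that of C9-H5, 0.30. Among the bonds that break, the bond order of C5-H5 at the transition state, 0.20, is smaller than that of C2-C9, 0.49. As shares of their change, C9-H5 has made 31% of its change in bond order at the transition state, and C2-C5 has made 44% of its change in bond order. For the other pair, C5-H5 has made 78% of its change in bond order, and C2-C9 has made 51% of its change in bond order. By these shares, the motion is less synchronous than the forecaster assumed. On average the four forming and breaking bonds stand at 51% of their change in bond order. The blind forecast that the transition state would be central holds: this is a central transition state.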